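In the step `C[C@@:8]12[N:9]=[N:4][C@@H:5]([N:3]=[N:6]1)[C:11](C)=[CH:10]2>>C[c:8]1[n:9][n:4][cH:5][c:11](C)[cH:10]1.[N:3]#[N:6]`, a methyl group sits on the bridgehead carbon C8 and a hydrogen on the other bridgehead, C5. The neighbour of C5, C11, bears another methyl group, and the neighbour of C8, C10, bears a hydrogen. Three bridges of two atoms join C8 and C5: N9 and N4, N6 and N3, C10 and C11, each pair drawn with a double bond. Two bonds break, C8-N6 and N3-C5. N3 and N6 depart as `N#N`, and C8, N9, N4, C5, C11 and C10 remain as the ring of `Cc1cnnc(C)c1`.

The step drawn here, read from left to right, is a retro-Diels-Alder loss of dinitrogen from the bicyclic adduct of an azine and an alkyne.

From these structures the forecaster reasoned that trading a weak azo bridge for dinitrogen and an aromatic ring should release a great deal of energy and should keep the barrier down. The forecaster judged that so large a driving force would place the transition state early. It pictured a pericyclic passage through a single transition state, with the path expected to run in one stage. The forecaster argued that the two bridgeheads would differ. The methyl group on C8 should stabilize the radical or cationic character developing there better than the hydrogen on C5 would, so C8-N6 should change before N3-C5.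

In the calculation, here the level is B3LYP-D3(BJ)/def2-SVP in the gas phase, energies are told in electronic energy and a barrier is measured from the minimum at the reactant end of the path, save where something else is named. Throughout, the bond orders are of Wiberg's kind, in the IAO basis.

Where does the transition state lie? The transition state comes at 14% of the stretch of the path in which the bonds change. The bonds to watch there are C8-N6 and N3-C5: 14% of the way along the stretch of the path in which the bonds change, the electronic energy at B3LYP-D3(BJ)/def2-SVP in the gas phase lies 1.1 kcal/mol above the minimum at the reactant end of the path; C8-N6 measures 1.70 Å (bond order 0.69), N3-C5 measures 1.68 Å (0.72).

How high is the saddle point? With the energy taken at the second level, the climb comes out as a barrier of 2.1 kcal/mol in electronic energy above the minimum at the reactant end of the path at ωB97M-V/def2-TZVP//B3LYP-D3(BJ)/def2-SVP in the gas phase. The path's own figure is a barrier of 1.1 kcal/mol in electronic energy above the minimum at the reactant end of the path at B3LYP-D3(BJ)/def2-SVP in the gas phase. The blind forecast of 18.0 kcal/mol for the barrier in electronic energy above the minimum at the reactant end of the path at B3LYP-D3(BJ)/def2-SVP in the gas phase turned out 16.9 kcal/mol too high.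

On the position of the saddle point, the blind forecast that the transition state would be early holds: early or late is judged here by the bond orders: on average the two breaking bonds have come 22% of their way at the transition state (early under 40%, late over 60%), which makes it early; the place on the way, in per cent of the stretch, is a second measure.

Do C8-N6 and N3-C5 change one after the other or together? The blind forecast that C8-N6 would change before N3-C5 along the path does not hold: along the path C8-N6 and N3-C5 change together. Taken bond by bond, C8-N6 is half changed at 32% of the stretch of the path in which the bonds change, and N3-C5 is half changed at 34% of that stretch.

As to the shape of the path, the blind forecast that the path would run in one stage holds: along the path the bonds change in one stage.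

The reader then returns to C8-N6 and N3-C5: 95% of the way along the stretch of the path in which the bonds change, the electronic energy at B3LYP-D3(BJ)/def2-SVP in the gas phase lies 43.3 kcal/mol below the minimum at the reactant end of the path; C8-N6 measures 2.39 Å (bond order 0.05), N3-C5 measures 2.43 Å (0.06).

The point at 95% of that stretch is not the path's end: its energy stands 18.8 kcal/mol above the minimum at the product end of the path. The step as a whole comes with a -62.1 kcal/mol reaction energy in electronic energy between the minima at the two ends of the path at B3LYP-D3(BJ)/def2-SVP in the gas phase.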